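`CC[C@@:1]1(c2ncco2)[CH2:6][C:7](=O)[O:2]1`

An ethyl group and an oxazole ring sit on C1 of the reactant, and the neighbouring ring atoms are a methylene, C6, and an oxygen, O2, in the step as drawn: `CC[C@@:1]1(c2ncco2)[CH2:6][C:7](=O)[O:2]1>>CC[C:1](c1ncco1)=[CH2:6].O=[C:7]=[O:2]`. The step drawn here, read from left to right, is a loss of carbon dioxide from a beta-lactone ([2+2] cycloreversion to an alkene).

The reactant `CC[C@@:1]1(c2ncco2)[CH2:6][C:7](=O)[O:2]1` is built around a four-membered lactone ring, and it has one stereocentre drawn. In that ring, C1 carries O2 and C6, and it has no hydrogen. C6 has two hydrogens and is joined to the carbonyl carbon C7. C7 holds its carbonyl oxygen as well as O2, which closes the ring. The oxazole ring is attached through the carbon that stands between its nitrogen and its oxygen. On the product side stand two separate molecules. One is `[CH2:6]=[C:1](CC)c1ncco1`, an alkene whose C1 end bears the ethyl group and the oxazole ring and whose C6 end is a bare methylene; it has no stereocentre at C1. The other is `O=[C:7]=[O:2]`, carbon dioxide, made up of C7, O2 and the former carbonyl oxygen. Two bonds break: C6-C7 and C1-O2. No new pair of atoms is joined on the product side. C1-C6 rises to a double bond, and O2-C7 rises to a double bond.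

The energies are electronic, in the gas phase; the two levels differ in how the energy is computed, not in the structures: the geometries are those of B3LYP-D3(BJ)/def2-SVP; each reaction energy is taken between the separate, relaxed molecules of the two sides. This step's reaction energy is -12.3 kcal/mol at M06-2X/def2-TZVP and -9.9 kcal/mol at ωB97M-V/def2-TZVP: the reaction energy shifts by +2.4 kcal/mol. In this class, with 172 steps counted, the same change of level shifts the reaction energy by +1.9 kcal/mol in the median, by +1.2 kcal/mol to +2.3 kcal/mol in eight of ten; among those counted, this step lies over that span. As to a further step of the class, the reaction energy at ωB97M-V/def2-TZVP is estimated as the one at M06-2X/def2-TZVP plus 1.9 kcal/mol, usually to within 0.7 kcal/mol (how far that span reaches from its median); the margin tells how well the one level can stand in for the other in this class, not how accurate either is. For this step the rule yields -12.3 kcal/mol plus 1.9 kcal/mol, that is -10.4 kcal/mol, against -9.9 kcal/mol at ωB97M-V/def2-TZVP; the difference, 0.5 kcal/mol, is inside the margin; a step beyond the span's end nearer the median can still lie inside the margin, which is the span's longer side.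

How often such an estimate holds was counted on some computed cases of the class; for further cases it may hold less often.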